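When this chain moves from oxygen to sulfur, does the old bond go before the new one arrives? Here is the step as drawn: `CO/[CH:3]=[CH:7]/[CH2:2][O:6][C:8](SC)=[S:9]>>CO[C@@H:3]([CH:7]=[CH2:2])[S:9][C:8](SC)=[O:6]`.

The step drawn here, read from left to right, is a [3,3] rearrangement of an O-allylic thiono compound to the S-allylic thiolo compound, drawn as one step.

Read the structures with me. C2 carries O6, and O6 is bonded to C8. C8 also carries a methylthio group and is double-bonded to S9. At the far end of the chain, C3 carries a methoxy group and is double-bonded to C7. What must happen? One bond forms, S9-C3, and one breaks, O6-C2. Around them the drawing changes as well: C8-O6 rises to a double bond, S9-C8 drops to a single bond, C2-C7 rises to a double bond, and C7-C3 drops to a single bond.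

Now go to the saddle point, where the reacting atoms form a ring of six atoms in a boat. How far apart are the two ends? The optimised structure has lengths of 2.79 Å for S9-C3 and 2.06 Å for O6-C2 at the transition state. For scale, you have O6-C2 measuring 1.46 Å at the reactant end of the path and S9-C3 measuring 1.90 Å at the product end of the path.

So how far has each bond come? Note the convention: by bond order is meant the Wiberg bond order in the IAO basis, by charge the IAO charge, at B3LYP-D3(BJ)/def2-SVP. In this structure, S9-C3 has made 22% of its change in bond order at the transition state, and O6-C2 has made 67% of its change in bond order. There is the answer to our question: along the path S9-C3 lags behind O6-C2. Does the path stop anywhere on the way? Here, along the path the bonds change in one stage. And where does this point lie between reactant and product? You will find that the saddle point is central, with a synchronicity of 0.49 at the transition state.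

What happens to the electrons at O6 as its bond to C2 goes? The path runs from a charge of -0.30 e on O6 at the reactant end of the path to a charge of -0.41 e on O6 at the transition state. And at C3, the atom that S9 must reach? There it runs from a charge of 0.09 e on C3 at the reactant end of the path to a charge of 0.17 e on C3 at the transition state.

How high is the climb? Take this convention along: unless something else is named, an energy here is a free energy (low modes after Grimme, 1 atm) at ωB97M-V/def2-TZVP on geometries from B3LYP-D3(BJ)/def2-SVP in the gas phase and a barrier is counted from the reactant at its lowest located minimum. The calculation gives a barrier of 22.0 kcal/mol at ωB97M-V/def2-TZVP//B3LYP-D3(BJ)/def2-SVP in the gas phase, in free energy (low modes after Grimme, 1 atm), above the reactant at its lowest located minimum. And where does the step end? The computed profile closes with a -11.4 kcal/mol reaction energy at ωB97M-V/def2-TZVP//B3LYP-D3(BJ)/def2-SVP in the gas phase, in free energy (low modes after Grimme, 1 atm), between the reactant and the product, each at its lowest located minimum.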